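Notes on this step, starting with what the forecaster had to work with. It could see the structures, the bonds that change, the level, the medium and the question. It could see no number from the calculation.

The step as drawn: `CCC[C@H:6]([CH:4]=[CH2:2])[N+:9](C)(C)[O-:7]>>CCC/[CH:6]=[CH:4]\[CH2:2][O:7][N:9](C)C`.

Reading the drawing: N9 carries two methyl groups, O7 and C6, with a formal plus on N9 and a formal minus on O7. C6 bears the propyl chain and the vinyl group C4=C2. Going to the product, C2-O7 forms and C6-N9 breaks, while C2-C4 drops to a single bond and C4-C6 rises to a double bond. The N9-O7 link stays in place and the charges are gone.

As drawn, from left to right, this step is a [2,3]-Meisenheimer rearrangement of an allylic amine oxide.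

The forecaster reasoned that this step would be intrinsically easy. It reasoned that the tether would hold O7 close to C2. The forecaster thought C6-N9 would already be weakened and polarised, with a positive nitrogen on one end and a secondary allylic carbon on the other. The forecaster expected the alkene and the propyl group to stabilise positive character developing at C6. It argued that a charge-separated reactant going to a neutral product should release a good deal of energy. From these points the forecaster guessed a figure for the barrier. The two bond changes were expected to be coupled and roughly synchronous, so the forecaster pictured a central transition state. It also guessed a length for each of the two bonds at that point, with the carbon-oxygen bond still forming and the carbon-nitrogen bond stretched.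

Now the geometry. The breaking bond goes from a C6-N9 distance of 1.57 Å at the reactant end of the path to a C6-N9 distance of 2.22 Å at the transition state. The forecast of 2.15 Å for C6-N9 turned out 0.07 Å too short, which counts as a hit. On the forming side the path ends with a C2-O7 distance of 1.43 Å at the product end of the path and passes through a C2-O7 distance of 2.24 Å at the transition state. The forecast of 2.05 Å for C2-O7 turned out 0.19 Å too short.

How far have the bonds come at that point? By bond order is meant the Wiberg bond order in the IAO basis, by charge the IAO charge, at B3LYP-D3(BJ)/def2-SVP. The two bonds that form and break stand as C2-O7 with a bond order of 0.28 at the transition state and C6-N9 with a bond order of 0.33. Alongside them come C4-C6 with a bond order of 1.37 and C2-C4 with a bond order of 1.57. C2-O7 stands at 28% of its change in bond order, and C6-N9 stands at 62% of its change in bond order. The two forming and breaking bonds have made 45% of their change in bond order on average, with a synchronicity of 0.63 at the transition state. The two bond changes are thus less synchronous than the forecaster expected.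

What kind of transition state is this, then? The blind forecast that the transition state would be central holds: this is a central transition state. At the transition state, C2-O7 is less advanced than C6-N9. As for the sequence, along the path C6-N9 changes before C2-O7. The path runs in one stage.

On the charges, O7 carries -0.71 e on O7 at the reactant end of the path and -0.47 e on O7 at the transition state. N9 has 0.28 e on N9 at the reactant end of the path and 0.16 e on N9 at the transition state.

Now the energies. Unless something else is named, an energy here is an electronic energy at ωB97M-V/def2-TZVP on geometries from B3LYP-D3(BJ)/def2-SVP in the gas phase and a barrier is counted from the reactant at its lowest located minimum. The step as a whole comes out at a -11.9 kcal/mol reaction energy at ωB97M-V/def2-TZVP//B3LYP-D3(BJ)/def2-SVP in the gas phase, in electronic energy, between the reactant and the product, each at its lowest located minimum.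

Continuum solvent next. Going from the gas phase to the SMD (solvation model based on density) continuum model of toluene at B3LYP-D3(BJ)/def2-SVP, in electronic energy, raises the barrier, counted from the reactant at its lowest located minimum, by 1.2 kcal/mol. Going from the gas phase to the SMD (solvation model based on density) continuum model of acetonitrile at B3LYP-D3(BJ)/def2-SVP, in electronic energy, raises the barrier, counted from the reactant at its lowest located minimum, by 3.2 kcal/mol.

Last, the climb itself, across the levels: the barrier in electronic energy above the reactant at its lowest located minimum in the gas phase, always with the saddle point and the minima on both sides as optimised at B3LYP-D3(BJ)/def2-SVP, comes to 13.6 kcal/mol at B3LYP-D3(BJ)/def2-SVP, 15.3 kcal/mol at B3LYP-D3(BJ)/6-31G(d), 20.1 kcal/mol at ωB97X-D/def2-SVP, 23.0 kcal/mol at ωB97X-D/def2-TZVP and 24.8 kcal/mol at ωB97M-V/def2-TZVP. The blind forecast of 22.0 kcal/mol for the barrier in electronic energy above the reactant at its lowest located minimum at ωB97M-V/def2-TZVP//B3LYP-D3(BJ)/def2-SVP in the gas phase turned out 2.8 kcal/mol too low.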